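`[N-:3]=[N+:2]=[O:9].C[C:1]#[C:5]c1cccc(C#N)c1`

Note to self: start at the reacting atoms. On the alkyne, C1 carries a methyl group and C5 carries a benzene ring, which has a cyano group meta to the alkyne link. The other molecule is a chain of three atoms with N2 in the middle and N3 and O9 at its ends; N3 has the formal minus charge and N2 the formal plus. Drawn out, the step is `[N-:3]=[N+:2]=[O:9].C[C:1]#[C:5]c1cccc(C#N)c1>>C[c:1]1[n:3][n:2][o:9][c:5]1-c1cccc(C#N)c1`. As drawn, from left to right, this step is a 1,3-dipolar cycloaddition of nitrous oxide to an alkyne.

The left side has two separate molecules, and the right side has one: a five-membered ring running C1, N3, N2, O9, C5 and back to C1, with two carbons, two nitrogens and one oxygen in it. Two bonds form, O9-C5 and N3-C1. The oxygen end of the chain lands on the aryl-bearing carbon, and the nitrogen end lands on the methyl-bearing carbon. No link between two atoms is gone outright. C5-C1 is a triple bond on the left and a ring bond on the right, while O9-N2 and N2-N3 are double bonds on the left and ring bonds on the right. The product is drawn with neutral atoms throughout, N3 and N2 included.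

One set of geometries, optimised at B3LYP-D3(BJ)/def2-SVP, serves both levels; the comparison is of electronic energies in the gas phase; each reaction energy is taken between the separate, relaxed molecules of the two sides. This step's reaction energy is -40.1 kcal/mol at M06-2X/def2-TZVP and -43.8 kcal/mol at ωB97M-V/def2-TZVP; that is a shift of -3.7 kcal/mol. Among the 56 steps counted for this class, the shift has its median at -3.4 kcal/mol; -3.9 kcal/mol to -3.1 kcal/mol holds eight of ten; this step, one of those counted, lies inside that span. On a further step of the class, the class's rule gives its reaction energy at ωB97M-V/def2-TZVP as the one at M06-2X/def2-TZVP less 3.4 kcal/mol, allowing 0.5 kcal/mol, as far as that span reaches from the median; it is the shift's spread that the margin measures: how near either level comes to the true value is another matter. For this step the rule yields -40.1 kcal/mol less 3.4 kcal/mol, that is -43.5 kcal/mol; the value computed at ωB97M-V/def2-TZVP is -43.8 kcal/mol; the difference, 0.3 kcal/mol, is inside the margin.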